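In `c1ccc([N+:5](=[CH2:9])[O-:3])cc1.COC[C:8]#[C:4]C>>COC[C:8]1=[C:4](C)[O:3][N:5](c2ccccc2)[CH2:9]1`, N5 carries a phenyl ring and stands between O3 and the unsubstituted methylene carbon C9, while the triple bond C8-C4 bears a methoxymethyl group on C8 and a methyl group on C4. The step drawn here, read from left to right, is a 1,3-dipolar cycloaddition of a nitrone to an alkyne. Two bonds form, C9-C8 and O3-C4, and a ring of five atoms closes. C9-N5 drops to a single bond, and C8-C4 appears in the product as the ring double bond. The phenyl ring stays on N5, and both alkyl groups stay on their carbons.

From these structures the forecaster reasoned that neither alkyne substituent conjugates with the triple bond. It judged the alkyne unactivated, and it expected a weak frontier-orbital match. The forecaster expected a further penalty to the barrier from the methoxymethyl group at C8. For the overall energy, the forecaster reasoned that two pi bonds would give way to a carbon-carbon and a carbon-oxygen single bond. It expected a large release of energy from that trade. It reasoned that the lost conjugation between the nitrone and the phenyl ring would trim the gain slightly.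

The height of the saddle point is the first question. What follows is electronic energy at ωB97M-V/def2-TZVP on geometries from B3LYP-D3(BJ)/def2-SVP in the gas phase, with each barrier counted from the separated molecules, wherever nothing else is named. The calculation gives this step a barrier of 9.6 kcal/mol in electronic energy above the separated molecules at ωB97M-V/def2-TZVP//B3LYP-D3(BJ)/def2-SVP in the gas phase. The blind forecast of 18.0 kcal/mol for the barrier in electronic energy above the separated molecules at ωB97M-V/def2-TZVP//B3LYP-D3(BJ)/def2-SVP in the gas phase proved 8.4 kcal/mol too high.

The same saddle point can be counted from another zero, the minimum that the two partners form on approach. That count yields a barrier of 16.8 kcal/mol in electronic energy above the complex of the two partners at ωB97M-V/def2-TZVP//B3LYP-D3(BJ)/def2-SVP in the gas phase. The gap between the two zeros can also be stated at the level of the geometries. Counted from the complex of the two partners the barrier in electronic energy at B3LYP-D3(BJ)/def2-SVP in the gas phase is 9.2 kcal/mol higher than counted from the separated molecules. The depth of the complex is no sharp number here: in a double-zeta basis close partners borrow each other's basis functions, and that lowers both the complex and the transition state by a few kcal/mol against the separated molecules.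

The next question is what other functionals and basis sets give on unchanged structures. With the saddle point and the minima on both sides kept as optimised at B3LYP-D3(BJ)/def2-SVP, the barrier in electronic energy above the separated molecules in the gas phase comes to 4.6 kcal/mol at B3LYP-D3(BJ)/def2-SVP, 8.7 kcal/mol at B3LYP-D3(BJ)/def2-TZVP, 11.0 kcal/mol at M06-2X/def2-TZVP, 3.6 kcal/mol at PBE0-D3(BJ)/def2-SVP and 9.6 kcal/mol at ωB97M-V/def2-TZVP. Keeping the functional, in electronic energy in the gas phase, the change from B3LYP-D3(BJ)/def2-SVP to B3LYP-D3(BJ)/def2-TZVP//B3LYP-D3(BJ)/def2-SVP raises the barrier, counted from the separated molecules, by 4.1 kcal/mol. With a change of functional as well, in electronic energy in the gas phase, the change from B3LYP-D3(BJ)/def2-SVP to M06-2X/def2-TZVP//B3LYP-D3(BJ)/def2-SVP raises the barrier, counted from the separated molecules, by 6.4 kcal/mol.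

Two continuum treatments of each of two solvents come last. The barrier, counted from the separated molecules, rises by 2.6 kcal/mol on the way from the gas phase into a conductor-like polarizable continuum model of acetonitrile, at B3LYP-D3(BJ)/def2-SVP, in electronic energy. The barrier, counted from the separated molecules, rises by 2.4 kcal/mol on the way from the gas phase into the SMD (solvation model based on density) continuum model of acetonitrile, at B3LYP-D3(BJ)/def2-SVP, in electronic energy. The barrier, counted from the separated molecules, rises by 1.4 kcal/mol on the way from the gas phase into a conductor-like polarizable continuum model of toluene, at B3LYP-D3(BJ)/def2-SVP, in electronic energy. The barrier, counted from the separated molecules, rises by 1.9 kcal/mol on the way from the gas phase into the SMD (solvation model based on density) continuum model of toluene, at B3LYP-D3(BJ)/def2-SVP, in electronic energy.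

The path ends in the five-membered ring. It closes with a reaction energy that comes to -46.5 kcal/mol in electronic energy between the minima at the two ends of the path at ωB97M-V/def2-TZVP//B3LYP-D3(BJ)/def2-SVP in the gas phase. The same minima show a reaction energy that comes to -46.2 kcal/mol in electronic energy between the minima at the two ends of the path at B3LYP-D3(BJ)/def2-SVP in the gas phase. The two sides give a reaction energy that comes to -55.7 kcal/mol in electronic energy between the separate, relaxed molecules of the two sides at ωB97M-V/def2-TZVP//B3LYP-D3(BJ)/def2-SVP in the gas phase. The blind forecast of -38.0 kcal/mol for the reaction energy in electronic energy between the separate, relaxed molecules of the two sides at ωB97M-V/def2-TZVP//B3LYP-D3(BJ)/def2-SVP in the gas phase proved 17.7 kcal/mol too high.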